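In `CS[C@@H]1C[C@:6]2(C)[N:8]=[CH:4][C@H:7]1[N:9]=[N:3]2` a methyl group sits on C6, whose other neighbours are N3, N8 and a methylene carbon. C7 carries one hydrogen and is bonded to the ring carbon that bears the methylthio group; its other neighbours are N9 and C4. C6 and C7 are linked by three bridges of two atoms each: N3 and N9, N8 and C4, and the methylene carbon with the carbon bearing sulfur.

Which bonds change? The reaction as drawn is `CS[C@@H]1C[C@:6]2(C)[N:8]=[CH:4][C@H:7]1[N:9]=[N:3]2>>CS[C@@H]1C[C:6](C)=[N:8][CH:4]=[CH:7]1.[N:9]#[N:3]`. The step drawn here, read from left to right, is a retro-Diels-Alder loss of dinitrogen from the bicyclic adduct of an azine and an alkene. C6-N3 and N9-C7 break. C6-N8 rises to a double bond, C7-C4 rises to a double bond, C4-N8 drops to a single bond, and N3-N9 rises to a triple bond. What remains beside the dinitrogen is a six-membered ring that holds N8.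

How high is the barrier to this step, and what does the reaction energy come to? The saddle point and the minima on both sides were optimised at B3LYP-D3(BJ)/def2-SVP, and every other level below is a single point on those geometries. The level is B3LYP-D3(BJ)/def2-SVP in the gas phase and the energies are given in electronic energy, unless something else is named; a barrier is counted from the reactant at its lowest located minimum. For this step the calculation finds a barrier of 6.0 kcal/mol in electronic energy above the reactant at its lowest located minimum at B3LYP-D3(BJ)/def2-SVP in the gas phase. The whole step comes with a reaction energy in electronic energy between the separate, relaxed molecules of the two sides at B3LYP-D3(BJ)/def2-SVP in the gas phase that comes to -35.2 kcal/mol.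

What does B3LYP-D3(BJ)/def2-TZVP give on those geometries? On the same geometries the step has a barrier of 5.0 kcal/mol in electronic energy above the reactant at its lowest located minimum at B3LYP-D3(BJ)/def2-TZVP//B3LYP-D3(BJ)/def2-SVP in the gas phase. Beside it stands a reaction energy in electronic energy between the separate, relaxed molecules of the two sides at B3LYP-D3(BJ)/def2-TZVP//B3LYP-D3(BJ)/def2-SVP in the gas phase that comes to -40.5 kcal/mol. In electronic energy in the gas phase, the change from B3LYP-D3(BJ)/def2-SVP to B3LYP-D3(BJ)/def2-TZVP//B3LYP-D3(BJ)/def2-SVP moves the barrier, counted from the reactant at its lowest located minimum, by 1.0 kcal/mol, which counts as about the same.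

Another level is next: what does M06-2X/6-311+G(d,p) give for the same structures? Here the step has a barrier of 8.3 kcal/mol in electronic energy above the reactant at its lowest located minimum at M06-2X/6-311+G(d,p)//B3LYP-D3(BJ)/def2-SVP in the gas phase. With it goes a reaction energy in electronic energy between the separate, relaxed molecules of the two sides at M06-2X/6-311+G(d,p)//B3LYP-D3(BJ)/def2-SVP in the gas phase that comes to -38.0 kcal/mol. In electronic energy in the gas phase, the change from B3LYP-D3(BJ)/def2-SVP to M06-2X/6-311+G(d,p)//B3LYP-D3(BJ)/def2-SVP raises the barrier, counted from the reactant at its lowest located minimum, by 2.3 kcal/mol.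

The last pair of levels shares one name and has two basis sets. What does ωB97X-D/def2-SVP give, with the basis set of the geometry? On the same geometries the step has a barrier of 10.7 kcal/mol in electronic energy above the reactant at its lowest located minimum at ωB97X-D/def2-SVP//B3LYP-D3(BJ)/def2-SVP in the gas phase. Next comes a reaction energy in electronic energy between the separate, relaxed molecules of the two sides at ωB97X-D/def2-SVP//B3LYP-D3(BJ)/def2-SVP in the gas phase that comes to -33.2 kcal/mol. In electronic energy in the gas phase, the change from B3LYP-D3(BJ)/def2-SVP to ωB97X-D/def2-SVP//B3LYP-D3(BJ)/def2-SVP raises the barrier, counted from the reactant at its lowest located minimum, by 4.7 kcal/mol.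

And what does ωB97X-D/def2-TZVP give? The step now has a barrier of 9.6 kcal/mol in electronic energy above the reactant at its lowest located minimum at ωB97X-D/def2-TZVP//B3LYP-D3(BJ)/def2-SVP in the gas phase. Beside it stands a reaction energy in electronic energy between the separate, relaxed molecules of the two sides at ωB97X-D/def2-TZVP//B3LYP-D3(BJ)/def2-SVP in the gas phase that comes to -38.2 kcal/mol. In electronic energy in the gas phase, the change from B3LYP-D3(BJ)/def2-SVP to ωB97X-D/def2-TZVP//B3LYP-D3(BJ)/def2-SVP raises the barrier, counted from the reactant at its lowest located minimum, by 3.6 kcal/mol.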